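I start with the drawing, `CNC(=O)/[CH:4]=[CH:1]/[CH2:5][O:6][C:7](C)=[CH2:2]`. O6 links two pieces. On one side sits C7, which bears a methyl group and the methylene end C2. On the other side sits the methylene C5, then C1, then C4. C4 carries the secondary amide group. The product is `CNC(=O)[C@@H:4]([CH2:2][C:7](C)=[O:6])[CH:1]=[CH2:5]`.

I trace the change. C2-C4 forms. O6-C5 breaks. C7-O6 rises to a double bond, and C2-C7 drops to a single bond. C5-C1 rises to a double bond, and C1-C4 drops to a single bond. The reacting atoms make a ring of six at the transition state. Its shape is a boat, with the amide carbonyl s-cis to the reacting C1-C4 double bond. C4 ends up as a stereocentre with a vinyl group on it, and C7 becomes the carbon of a methyl ketone.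

What would one expect from the structures alone? The forecaster reasoned that trading the enol ether for a ketone should release a good deal of energy. It reasoned that the amide would give up its conjugation with the alkene once C4 is saturated, and that this should trim the release. For the climb, the forecaster thought the amide on C4 should polarise the alkene in a helpful way. The forecaster argued that a boat should cost extra over a chair, and that the s-cis arrangement would add a further penalty.

Now I need energies, and I fix the convention once: unless something else is named, an energy here is an electronic energy at ωB97M-V/def2-TZVP on geometries from B3LYP-D3(BJ)/def2-SVP in the gas phase, and a barrier is counted from the reactant at its lowest located minimum. For the saddle point the calculation finds a 35.6 kcal/mol barrier in electronic energy above the reactant at its lowest located minimum at ωB97M-V/def2-TZVP//B3LYP-D3(BJ)/def2-SVP in the gas phase. On the height of the climb, the blind forecast of 31.0 kcal/mol for the barrier in electronic energy above the reactant at its lowest located minimum at ωB97M-V/def2-TZVP//B3LYP-D3(BJ)/def2-SVP in the gas phase lies 4.6 kcal/mol under the calculated value. The blind forecast of -16.0 kcal/mol for the reaction energy in electronic energy between the separate, relaxed molecules of the two sides at ωB97M-V/def2-TZVP//B3LYP-D3(BJ)/def2-SVP in the gas phase lies 5.2 kcal/mol over the calculated value.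

That was the bare electronic number. I move on kind by kind. Zero-point energy comes next: going from electronic energy to electronic energy with zero-point energy at B3LYP-D3(BJ)/def2-SVP in the gas phase lowers the barrier, counted from the reactant at its lowest located minimum, by 1.5 kcal/mol. With it I get a 34.2 kcal/mol barrier in electronic energy with zero-point energy above the reactant at its lowest located minimum at ωB97M-V/def2-TZVP//B3LYP-D3(BJ)/def2-SVP in the gas phase. Then the thermal part: going from electronic energy to enthalpy at B3LYP-D3(BJ)/def2-SVP in the gas phase lowers the barrier, counted from the reactant at its lowest located minimum, by 1.8 kcal/mol. The result is a 33.8 kcal/mol barrier in enthalpy above the reactant at its lowest located minimum at ωB97M-V/def2-TZVP//B3LYP-D3(BJ)/def2-SVP in the gas phase.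

The free energy of activation is the free energy of the saddle point minus that of the reactant, with the entropy of both included at a stated temperature and standard state.

In the plain harmonic treatment, going from electronic energy to free energy (harmonic, 1 atm) at B3LYP-D3(BJ)/def2-SVP in the gas phase moves the barrier, counted from the reactant at its lowest located minimum, by 0.5 kcal/mol, which counts as about the same. This step then has a 35.2 kcal/mol barrier in free energy (harmonic, 1 atm) above the reactant at its lowest located minimum at ωB97M-V/def2-TZVP//B3LYP-D3(BJ)/def2-SVP in the gas phase. I change the handling of the low modes and obtain a 34.8 kcal/mol barrier in free energy (low modes after Grimme, 1 atm) above the reactant at its lowest located minimum at ωB97M-V/def2-TZVP//B3LYP-D3(BJ)/def2-SVP in the gas phase. I change the standard state as well, and the computed value is a 34.8 kcal/mol barrier in free energy (low modes after Grimme, 1 M) above the reactant at its lowest located minimum at ωB97M-V/def2-TZVP//B3LYP-D3(BJ)/def2-SVP in the gas phase.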